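The same ketone, `C[C@H]1C=C(C2CCC2)CC1=O`, stands at the head of two rival paths, and each ends in carbon monoxide and a diene. The ketone is a ring of five atoms with one double bond in the ring, a methyl group on one ring carbon and a cyclobutyl group on another. With labels it is written `C[C@H:6]1[CH:9]=[C:3](C2CCC2)[CH2:4][C:5]1=[O:2]`. C5 is the carbonyl carbon and carries O2. Its two ring neighbours are C6, which bears the methyl group, and C4, a methylene carbon. C9 links C6 to C3, and C3 bears the cyclobutyl group and is joined to C4. The double bond of the ring lies between C9 and C3.

To lose carbon monoxide, the ring must give up C5, and two bonds break: C6-C5 and C4-C5. The ring opens to the chain C6, C9, C3, C4. C6-C9 rises to a double bond, C3-C4 rises to a double bond, C5-O2 rises to a triple bond and C9-C3 drops to a single bond. Both paths share this list of changes, and the two reactions, written out with labels, are `C[C@H:6]1[CH:9]=[C:3](C2CCC2)[CH2:4][C:5]1=[O:2]>>C/[CH:6]=[CH:9]/[C:3](C1CCC1)=[CH2:4].[C-:5]#[O+:2]` and `C[C@H:6]1[CH:9]=[C:3](C2CCC2)[CH2:4][C:5]1=[O:2]>>C/[CH:6]=[CH:9]\[C:3](C1CCC1)=[CH2:4].[C-:5]#[O+:2]`. What differs is the arrangement at the double bond between C6 and C9: the diene is the E-alkene `[CH2:4]=[C:3](/[CH:9]=[CH:6]/C)C1CCC1` on one path and the Z-alkene `[CH2:4]=[C:3](/[CH:9]=[CH:6]\C)C1CCC1` on the other. The methyl group and C3 stand on opposite sides of that double bond in the E-alkene and on the same side in the Z-alkene.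

Three questions are open. How long are C6-C5 and C4-C5 at each transition state? How high is the barrier on each path? Which distance differs between the two saddle points, and does it go with the barrier?

C6-C5 and C4-C5 are single bonds in the ketone, and in the products C5 is bound to O2 alone. How far has each of these two bonds come at the saddle point? Computed bond orders carry that question, and the bond orders are of Wiberg's kind, in the IAO basis, at B3LYP-D3(BJ)/def2-SVP. Take the E-alkene path. Its optimised saddle point has C6-C5 at 2.16 Å and C4-C5 at 2.08 Å at the E-alkene transition state. In terms of progress, at the E-alkene transition state, C6-C5 and C4-C5 are about equally far along. The other path has the same two bonds to follow. Its saddle point shows C6-C5 at 2.13 Å and C4-C5 at 2.17 Å at the Z-alkene transition state. Here too the two bonds can be set against each other: at the Z-alkene transition state, C4-C5 and C6-C5 are about equally far along.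

With both saddle points described, the question of height comes next, and what follows is electronic energy at ωB97M-V/def2-TZVP on geometries from B3LYP-D3(BJ)/def2-SVP in the gas phase wherever nothing else is named, with each barrier counted from the reactant at its lowest located minimum. In the calculation, going from the Z-alkene path to the E-alkene path lowers the barrier in electronic energy above the reactant at its lowest located minimum at ωB97M-V/def2-TZVP//B3LYP-D3(BJ)/def2-SVP in the gas phase by 5.2 kcal/mol, from 60.7 kcal/mol to 55.5 kcal/mol. On these two barriers, the E-alkene path is favoured over the Z-alkene path, of the paths computed. Beside that pair the calculation holds a second one: the barrier in electronic energy above the reactant at its lowest located minimum at B3LYP-D3(BJ)/def2-SVP in the gas phase on the Z-alkene path, 57.3 kcal/mol, is higher than that on the E-alkene path, 52.5 kcal/mol. The two product sides share carbon monoxide and differ in the diene. For these two sides, the reaction energy in electronic energy between the separate, relaxed molecules of the two sides at ωB97M-V/def2-TZVP//B3LYP-D3(BJ)/def2-SVP in the gas phase on the E-alkene path, 24.2 kcal/mol, is lower than that on the Z-alkene path, 27.1 kcal/mol.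

Back at the saddle points, the search is for what sets the two structures apart. Set side by side, the two paths are about the same in the mean share of their change in bond order that the two breaking bonds have made and the synchronicity, all at the transition state. The bond to compare between the paths is the one from C5 to the methylene carbon. Computed at both saddle points, C4-C5 at the Z-alkene transition state, 2.17 Å, is longer than that bond at the E-alkene transition state, 2.08 Å. Does the C4-C5 distance at the transition state go along with the barrier?

In this pair the lower barrier in electronic energy above the reactant at its lowest located minimum at ωB97M-V/def2-TZVP//B3LYP-D3(BJ)/def2-SVP in the gas phase goes with the shorter C4-C5 distance at the transition state.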